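In `C[C:5](=[CH2:2])[CH-:6][N+:8]#[C:1]C(F)(F)F>>C[C:5]1=[CH:6][N:8]=[C:1](C(F)(F)F)[CH2:2]1`, the bond that has to be made is C1-C2, and no bond has to be broken outright.

The step drawn here, read from left to right, is a 1,5-electrocyclisation of a C-vinyl nitrile ylide.

What stands on the left? A single open-chain molecule with two formal charges: the negative one at C6 and the positive one at N8. Its two unsaturated ends are the carbon-carbon double bond between C5 and the methylene carbon C2, and the carbon-nitrogen triple bond at C1.

What stands on the right? A single neutral molecule with a five-membered ring, made up of C1, C2, C5, C6 and N8. Nitrogen is the one ring atom that is not carbon. The new bond C1-C2 closes this ring.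

Which other bonds are drawn differently on the two sides? C5-C2 drops to a single bond. C6-C5 rises to a double bond. The carbon-nitrogen triple bond at C1 is drawn as a double bond on the right, where it lies inside the ring.

What sits at the reacting atoms? C1, one end of the new bond, bears the trifluoromethyl group. C2, its other end, carries two hydrogens. A methyl group stands on C5, and C6 bears one hydrogen.

The class is one in which one molecule becomes another; each reaction energy is the difference between the reactant and the product, each at its lowest located minimum: what the product side has, less what the reactant side has; everything here is at B3LYP-D3(BJ)/def2-SVP in the gas phase, the geometries and harmonic frequencies too; free energies are for ideal gases at 298.15 K, each species at 1 atm.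

A correction of +2.9 kcal/mol leads from this step's reaction energy of -42.7 kcal/mol in electronic energy to -39.8 kcal/mol in free energy.

+2.0 kcal/mol is the entropy term by itself: with the count of molecules unchanged, translation carries over and rotation nearly so; beside the entropy term stands +0.9 kcal/mol of zero-point energy and thermal enthalpy.

Over 14,077 computed steps of every class in which one molecule becomes another (up to 26 non-hydrogen atoms), 0.0 kcal/mol is the median correction, and from -1.7 kcal/mol to +2.8 kcal/mol lie four in five; for any such step of a class not counted here the electronic reaction energy stands as the estimate; margin 2.8 kcal/mol.

Narrowed to this class (99 counted steps) the median correction is +3.4 kcal/mol and four in five fall between +2.6 kcal/mol and +4.0 kcal/mol; this step lies inside that range.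

With the class known, add 3.4 kcal/mol to a further step's electronic reaction energy to get the one in free energy, with a margin of 0.8 kcal/mol (how far that range reaches from its median); such a margin covers the correction alone and says nothing of how accurate either reaction energy is.

Worked on this step, the rule by the count of molecules keeps -42.7 kcal/mol; computed: -39.8 kcal/mol; 2.9 kcal/mol apart, outside the count's margin of 2.8 kcal/mol.

By the class's rule the estimate is -42.7 kcal/mol plus 3.4 kcal/mol, or -39.3 kcal/mol: a gap of 0.5 kcal/mol to the computed -39.8 kcal/mol, inside that rule's margin of 0.8 kcal/mol; of the two the class's rule lands nearer.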